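The bonds to be made and broken are read from `C[S@@:5](=O)[O:4][CH2:9][C:1](c1ccco1)=[CH2:2]>>C[S@:5](=O)([CH2:2][C:1](c1ccco1)=[CH2:9])=[O:4]`: C2-S5 forms and C9-O4 breaks. As drawn, from left to right, this step is a [2,3] rearrangement of an allyl sulfinate to an allyl sulfone. In the reactant `[CH2:2]=[C:1]([CH2:9][O:4][S@@:5](C)=O)c1ccco1`, S5 carries a methyl group, a doubly bonded oxygen atom and O4, and O4 links it through a single bond to the methylene carbon C9. C9 is attached to C1, which also bears a furan ring, joined through the ring carbon next to the ring oxygen, and is doubly bonded to the terminal methylene carbon C2. At the saddle point the reacting atoms C2, C1, C9, O4 and S5 form a ring of five atoms. In the product `[CH2:9]=[C:1]([CH2:2][S:5](C)(=O)=[O:4])c1ccco1`, S5 bears the methyl group, two doubly bonded oxygen atoms, one of them O4, and the new bond to C2, which is now a methylene carbon between S5 and C1. O4-S5 rises to a double bond, C2-C1 drops to a single bond, and C1-C9 rises to a double bond, with C9 as the terminal methylene carbon. Geometries from B3LYP-D3(BJ)/def2-SVP; on them electronic energies in the gas phase, barriers from the reactant at its lowest located minimum. Between B3LYP/def2-SVP and B3LYP-D3(BJ)/def2-SVP this step's barrier moves by -0.4 kcal/mol: from 39.8 kcal/mol to 39.4 kcal/mol. Eight of ten of the 38 steps of its class computed alike show a move between -2.2 kcal/mol and -0.3 kcal/mol, with a median of -1.1 kcal/mol: this step lies inside that span. A next step of this class computed alike: its barrier at B3LYP/def2-SVP plus the class's median, give or take 1.1 kcal/mol, is what to expect at B3LYP-D3(BJ)/def2-SVP: it held in eight of ten or more of these steps. If nothing is added, this step's barrier at B3LYP/def2-SVP is 0.4 kcal/mol off the one at B3LYP-D3(BJ)/def2-SVP; adding the median gives 38.7 kcal/mol and leaves 0.7 kcal/mol: within the allowance; for this one step adding the median widens the miss. The 38 steps counted do not include this step.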